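The forecaster thought first of a hydrogen that would have to leave the methoxy carbon for the alkene carbon while a small ring closes.

The drawn structures say this much. The reactant is `C/[C:6](O[CH3:1])=[CH:9]\N` and the product is `C[C:6]1([CH2:9]N)O[CH2:1]1`. In the reactant, H1 sits on the methoxy carbon C1, and C1 is joined to C6 through the oxygen alone. C6 is double-bonded to C9, which carries the amino group. In the product, the former H1 sits on C9, C1 is bonded directly to C6, and these two carbons and the oxygen make up a three-membered ring. So C1-H1 breaks, C9-H1 forms and C1-C6 forms, and C6-C9 drops to a single bond.

The forecaster reasoned that nothing but the neighbouring oxygen would help to loosen the bond between C1 and H1. It reasoned that breaking a strong bond to hydrogen with poor orbital alignment, while a small ring is built, should cost a great deal of energy, and it expected a very high barrier on those grounds. The forecaster pictured the hydrogen as substantially handed over at the transition state, so that C1-H1 should be clearly stretched there. The forecaster argued that ring closure should come only after C1 had acquired its open valence, so that C1 and C6 would have closed only part of their gap at the transition state. The forecaster judged that a transition state with the hydrogen transfer so advanced would be late.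

The saddle point and the energies are the RGD1 data set's: electronic energies at B3LYP-D3/TZVP in the gas phase, each side as the set optimised it. The set assigned the saddle point to this reaction with a trained classifier and reports no path followed from it at a DFT level. Bond orders (Wiberg, IAO basis) and IAO charges are ours, at B3LYP-D3(BJ)/def2-SVP on the set's geometries.

The hydrogen is the natural place to begin. The optimised saddle point has C1-H1 at 1.09 Å at the transition state, and the forecast of 1.50 Å for C1-H1 was 0.41 Å too long. The bond order tells how much of that bond is there: the analysis assigns a C1-H1 bond order of 0.91. At the receiving carbon, the same structure shows C9-H1 at 2.32 Å.

Next comes the ring carbon pair. In the computed geometry one finds C1-C6 at 2.41 Å. The forecast of 2.10 Å for C1-C6 was 0.31 Å too short. On the two new bonds: the bond order of C9-H1 at the transition state, 0.04, and that of C1-C6, 0.01, are about the same. The former double bond shows a C6-C9 bond order of 1.15 at the transition state.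

How far have the bonds come overall? The three forming and breaking bonds have made 3% of their change in bond order on average. The blind forecast that the transition state would be late does not hold: this is an early transition state.

That leaves the energies. For the step as a whole the calculation gives a 4.1 kcal/mol reaction energy. The way back from the epoxide has a 61.5 kcal/mol reverse barrier above the product. In the forward direction the saddle point stands at a barrier of 65.6 kcal/mol above the reactant, and the blind forecast of 85.0 kcal/mol for the barrier was 19.4 kcal/mol too high.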